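Start with what sits on and next to the reacting atoms, as drawn: `C[C:6]1=[CH:8][C@@H:2]2[CH2:9][CH2:4][C@H:1]1[C:7](C)=[C:11]2C#N>>C[c:6]1[cH:1][c:7](C)[c:11](C#N)[cH:2][cH:8]1.[CH2:4]=[CH2:9]`. As drawn, from left to right, this step is a retro-Diels-Alder loss of an alkene from a bicyclooctadiene to an arene. The left side is one molecule, `C[C:6]1=[CH:8][C@@H:2]2[CH2:9][CH2:4][C@H:1]1[C:7](C)=[C:11]2C#N`, in which C1 and C2 each carry one hydrogen and are joined by three bridges. One bridge is the methylene pair C4 and C9. Another is C6 and C8, with a methyl group on C6 and a hydrogen on C8. The third is C7 and C11, with a methyl group on C7 and the cyano group on C11. The right side has two molecules. One is the arene `C[c:6]1[cH:8][cH:2][c:11](C#N)[c:7](C)[cH:1]1`, a six-membered ring of C6, C1, C7, C11, C2 and C8, where C1 lies between the two methyl-bearing carbons and the cyano-bearing C11 lies between C7 and C2. The other is ethene, `[CH2:4]=[CH2:9]`, made of C4 and C9 with their hydrogens. Two bonds break: C2-C9 and C1-C4. C4-C9 rises to a double bond. C2-C8, C2-C11, C6-C1 and C1-C7, drawn single on the left, gain double-bond character in the arene ring. C8-C6 and C7-C11, drawn double on the left, are ring bonds of the arene on the right. The energies are electronic, in the gas phase; the geometries come from B3LYP-D3(BJ)/def2-SVP and stay the same at both levels; reaction energies are differences between the separate, relaxed molecules of the two sides. This step's reaction energy is -4.1 kcal/mol at B3LYP/def2-SVP and 3.3 kcal/mol at B3LYP-D3(BJ)/def2-SVP; the shift is +7.4 kcal/mol; the reaction energy's sign turns between the two levels. In this class, with 149 steps counted, the median shift is +8.0 kcal/mol and eight of ten fall between +7.2 kcal/mol and +9.4 kcal/mol; this step, one of those counted, lies inside that span. As to a further step of the class, the reaction energy at B3LYP-D3(BJ)/def2-SVP is estimated as the one at B3LYP/def2-SVP plus 8.0 kcal/mol, allowing 1.4 kcal/mol, as far as that span reaches from the median; the margin tells how well the one level can stand in for the other in this class, not how accurate either is. This step by the rule: -4.1 kcal/mol plus 8.0 kcal/mol comes to 3.9 kcal/mol; the calculation at B3LYP-D3(BJ)/def2-SVP has 3.3 kcal/mol; the two values lie 0.6 kcal/mol apart, inside the margin.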